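`C[C:9](=O)[N:8]=[C:1]1C[CH2:5]1`

The forecaster thought at once of a ring opening tied to an acyl shift, with the four atoms C5, C1, N8 and C9 expected to act as one small ring at the transition state.

The drawn structures show what has to happen. The reactant `C[C:9](=O)[N:8]=[C:1]1C[CH2:5]1` carries a three-membered ring whose carbon C1 is doubly bonded to N8, and N8 bears the acetyl carbon C9. The product `C[C:9](=O)[CH2:5]C[C:1]#[N:8]` is an open chain with a ketone at one side and a cyano group at the other. Between the two pictures C5-C1 breaks, C9-N8 breaks and C5-C9 forms. The reacting atoms form a ring of four.

On the height of the barrier the forecaster reasoned in two directions. It expected a product of much greater stability than the reactant, since the small ring would open and a ketone and a nitrile would replace the acylated imine. It also expected the four-membered arrangement to be costly, because orbital overlap should be poor there and C9 would have to take on the new bond while the nitrogen was still attached. The forecaster thought that the carbonyl oxygen and the readiness of the small ring to open would help somewhat, but that neither would remove the penalty of a four-centre shift. Weighing these, the forecaster concluded that the barrier should be costly but not extreme.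

On the geometry, the forecaster argued that so favourable a step should show only moderate bond breaking at the transition state. It expected C5-C1 to be clearly stretched and C5-C9 to be still long. The forecaster judged that the transition state would be neither early nor late, and it guessed central.

Now to what the calculation gives, geometry before energy. The saddle point shows lengths of 1.92 Å for C5-C1 and 1.76 Å for C9-N8 and 2.24 Å for C5-C9 at the transition state. For reading the bonding there, the charges are IAO charges and the bond orders are of Wiberg's kind, in the IAO basis, at B3LYP-D3(BJ)/def2-SVP on the data set's geometries. The calculation gives a C5-C1 bond order of 0.35 at the transition state, a C9-N8 bond order of 0.50 and a C5-C9 bond order of 0.33. The carbon-nitrogen bond that turns into the cyano group shows a C1-N8 bond order of 2.23. On how far each has come: C5-C1 has made 65% of its change in bond order, and C9-N8 has made 57% of its change in bond order. For the new bond, C5-C9 has made 32% of its change in bond order. Across all three, on average the three forming and breaking bonds stand at 51% of their change in bond order. On the ring bond and the new bond: C5-C1 is further along than C5-C9 at the transition state. On the acyl-nitrogen bond and the new bond: C9-N8 is further along than C5-C9 at the transition state. The migrating carbon and its target carry a charge of -0.43 e on C5 at the transition state and a charge of 0.46 e on C9.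

The question of cost needs a convention: the level is B3LYP-D3/TZVP in the gas phase and the energies are given in electronic energy, unless something else is named; a barrier is counted from the reactant as the data set optimised it on its own. The saddle point and the energies, at B3LYP-D3/TZVP, come from the RGD1 data set, which assigned the saddle point to this reaction with a trained classifier and reports no path followed from it at a DFT level; ours, on the data set's geometries, are the bond orders and charges, at B3LYP-D3(BJ)/def2-SVP. The data set lists this step in the opposite direction: the side told here as the reactant is the one that it lists as the product, and the barrier told here is counted from the data set's own energies of the saddle point and of that side. The calculation gives a 54.5 kcal/mol barrier in electronic energy at B3LYP-D3/TZVP in the gas phase (above the reactant as the data set optimised it on its own). For the balance between the two sides it gives a reaction energy of -35.4 kcal/mol in electronic energy at B3LYP-D3/TZVP in the gas phase (between the molecules of the two sides, each as the data set optimised it on its own). The way back has an 89.9 kcal/mol reverse barrier in electronic energy at B3LYP-D3/TZVP in the gas phase (above the product as the data set optimised it on its own).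

That leaves the verdicts, item by item. On the ring bond: the blind forecast of 2.05 Å for C5-C1 at the transition state was 0.13 Å too long, which counts as a hit. On the new bond: the forecast of 2.25 Å for C5-C9 was 0.01 Å too long, which counts as a hit. On the look of the saddle point: the blind forecast that the transition state would be central holds: the saddle point is central. On the barrier: the blind forecast of 38.0 kcal/mol for the barrier in electronic energy at B3LYP-D3/TZVP in the gas phase (above the reactant as the data set optimised it on its own) was 16.5 kcal/mol too low.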